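Read from left to right, `C[C@H:1]1[CH:2]=[C:4](C2CC2)[CH2:5][N:7]=[N:9]1>>C/[CH:1]=[CH:2]/[C:4](C1CC1)=[CH2:5].[N:7]#[N:9]` starts from a ring of six atoms, C1, C2, C4, C5, N7 and N9, in which C1 carries a methyl group and a hydrogen and is a stereocentre. C1 is bonded to N9 on one side and to C2 on the other. C2 carries a hydrogen and is joined by the ring double bond to C4, which carries the cyclopropyl group. C5 is an unsubstituted methylene between C4 and N7, and N7 is doubly bonded to N9. The two nitrogen atoms carry no substituent at all.

As drawn, from left to right, this step is a retro-Diels-Alder loss of dinitrogen from a 3,6-dihydropyridazine to a diene.

Two bonds break, C1-N9 and C5-N7. N7-N9 is drawn double in the ring and triple in dinitrogen. C1-C2 and C4-C5 are drawn single in the ring and double in the diene, while C2-C4 is drawn double in the ring and single in the diene. In the diene the methyl group still stands on C1 and the cyclopropyl group still stands on C4, and the double bond at C1-C2 is drawn trans.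

From these structures one would expect a step that is thermally allowed in a concerted fashion. The forecaster expected a single stage through one transition state, with no intermediate. It reasoned that dinitrogen and a conjugated diene should make the step strongly exothermic, and that this should pull the transition state toward the reactant side, so that it would be early. The two breaking bonds were thought to be inequivalent. Cleavage at C1 should leave developing radical or allylic character, helped by the methyl group and by conjugation with the ring double bond. The methylene C5 should have less help from substitution, although the cyclopropyl group on C4 might lend some support. The forecaster concluded that C1-N9 would change before C5-N7. For the height of the barrier, the forecaster reasoned that the stable products and the allowed pathway should keep the cost down, but it also judged that the barrier should stay clear of trivial values.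

The atoms can now be followed along the path by length and by bond order; by bond order is meant the Wiberg bond order in the IAO basis, by charge the IAO charge. What follows is electronic energy at B3LYP-D3(BJ)/def2-SVP in the gas phase wherever nothing else is named, with each barrier counted from the minimum at the reactant end of the path. Where do C1-N9 and C5-N7 stand at the opening of the stretch? At 4% of the stretch of the path in which the bonds change the electronic energy at B3LYP-D3(BJ)/def2-SVP in the gas phase is 3.4 kcal/mol above the minimum at the reactant end of the path, with C1-N9 at 1.61 Å (bond order 0.85), C5-N7 at 1.58 Å (0.89).

How high is the pass? The calculation finds a barrier in electronic energy above the minimum at the reactant end of the path at B3LYP-D3(BJ)/def2-SVP in the gas phase that comes to 9.7 kcal/mol. Beside it stands a barrier in electronic energy above the minimum at the reactant end of the path at ωB97M-V/def2-TZVP//B3LYP-D3(BJ)/def2-SVP in the gas phase that comes to 13.1 kcal/mol. On the height of the pass, the blind forecast of 33.0 kcal/mol for the barrier in electronic energy above the minimum at the reactant end of the path at B3LYP-D3(BJ)/def2-SVP in the gas phase lies 23.3 kcal/mol over the calculated value.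

Where on the path does the saddle point lie? The transition state lies at 27% of the stretch of the path in which the bonds change. The blind forecast that the transition state would be early holds: judged by how far the bond changes have come, the transition state is early.

And do the two carbon-nitrogen bonds change one after the other, or as a pair? At the transition state, C1-N9 and C5-N7 are about equally far along. C1-N9 reaches half of its change at 33% of the stretch of the path in which the bonds change, and C5-N7 reaches half of its change at 35% of that stretch. Regarding the sequence, the blind forecast that C1-N9 would change before C5-N7 along the path does not hold: along the path C1-N9 and C5-N7 change together. The forecast that the path would run in one stage holds: along the path the bonds change in one stage.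

Past the saddle point, the same pair of bonds remains the thing to look at, now with the energy on the far side of the pass. At 51% of the stretch of the path in which the bonds change the electronic energy at B3LYP-D3(BJ)/def2-SVP in the gas phase is 0.9 kcal/mol above the minimum at the reactant end of the path, with C1-N9 at 2.09 Å (bond order 0.24), C5-N7 at 2.07 Å (0.27). At 51% of that stretch the path is not yet at its end: the energy there lies 31.6 kcal/mol above the minimum at the product end of the path. The calculation gives a reaction energy in electronic energy between the minima at the two ends of the path at B3LYP-D3(BJ)/def2-SVP in the gas phase that comes to -30.7 kcal/mol.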